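I read the drawing before anything else: `[CH2:5]=[NH+:8][CH2-:4].CC(C)O[CH:3]=[C:1](C)C>>CC(C)O[C@@H:3]1[CH2:4][NH:8][CH2:5][C:1]1(C)C`. The dipole `[CH2:5]=[NH+:8][CH2-:4]` has three atoms in a row, C5, N8 and C4, with N8 in the middle. It carries hydrogens alone on all three. As drawn, N8 bears the positive formal charge and C4 the negative one. The alkene `CC(C)O[CH:3]=[C:1](C)C` has two different ends. C3 holds the isopropoxy group through its oxygen, plus one hydrogen. C1 holds two methyl groups and no hydrogen.

Now I pair the ends. C5 meets C1 and C4 meets C3. That fixes the new bonds: C5-C1 forms, and C4-C3 forms. C5-N8 drops to a single bond, and C1-C3 drops to a single bond. I check this against the product `CC(C)O[C@@H:3]1[CH2:4][NH:8][CH2:5][C:1]1(C)C`. It is a ring of five atoms, running C3, C4, N8, C5, C1 and back to C3. C1 ends with four carbon neighbours. C3 becomes a stereocentre, and both paths are written with the same one.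

Where is the fork, then? Both paths make these two bonds and lead to this product. The fork lies in the name. The paths are called endo and exo, and the reference group for that name is the isopropoxy group.

What would one guess from the structures alone? The forecaster reasoned that a bare dipole would offer no orbital reason to favour the endo arrangement. It thought that the endo arrangement would offer a weak contact between the ether oxygen and the dipole hydrogens. The forecaster reasoned that the endo arrangement would also push the isopropyl branch toward the dipole and the forming ring. The forecaster expected that the exo path would have the lower barrier.

Unless the sentence names something else, read every energy as electronic energy at ωB97M-V/def2-TZVP on geometries from B3LYP-D3(BJ)/def2-SVP in the gas phase and every barrier as measured from the separated molecules. The blind forecast that the exo path would have the lower barrier does not hold: the barrier in electronic energy above the separated molecules at ωB97M-V/def2-TZVP//B3LYP-D3(BJ)/def2-SVP in the gas phase on the endo path, 4.7 kcal/mol, and that on the exo path, 4.0 kcal/mol, are about the same.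

I commit to those two barriers and move on to the geometry. I go to each saddle point and ask how far the new bonds have come. By bond order is meant the Wiberg bond order in the IAO basis, by charge the IAO charge, at B3LYP-D3(BJ)/def2-SVP. I take endo to begin with. The optimised structure there has C5-C1 at 2.41 Å and C4-C3 at 2.46 Å at the endo transition state. C5-C1 and C4-C3 are about equally far along at the endo transition state. Now exo. Its saddle point has C5-C1 at 2.36 Å and C4-C3 at 2.53 Å at the exo transition state. C5-C1 and C4-C3 are about equally far along at the exo transition state. Where on the road from dipole and alkene to the ring do these saddle points sit? The transition state is early in both paths.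

I return to the two barriers and put them side by side. In the calculation, the barrier in electronic energy above the separated molecules at ωB97M-V/def2-TZVP//B3LYP-D3(BJ)/def2-SVP in the gas phase of the exo path and that of the endo path lie 0.7 kcal/mol apart, which counts as about the same. I write down the call: the exo path and the endo path lie too close to name a winner.

What differs between the two saddle points? I go bond by bond. For the bond to C1, C5-C1 at the exo transition state, 2.36 Å, is shorter than that bond at the endo transition state, 2.41 Å. For the bond to C3, C4-C3 at the exo transition state, 2.53 Å, is longer than that bond at the endo transition state, 2.46 Å. And the four carbons that carry the new bonds? The two paths are about the same in the charge on C5, the charge on C4, the charge on C1 and the charge on C3, all at the transition state.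

I look next at the product side of each path. There, the reaction energy in electronic energy between the separate, relaxed molecules of the two sides at ωB97M-V/def2-TZVP//B3LYP-D3(BJ)/def2-SVP in the gas phase on the endo path, -69.6 kcal/mol, and that on the exo path, -69.1 kcal/mol, are about the same. One last check on the barriers: the barrier in electronic energy above the separated molecules at B3LYP-D3(BJ)/def2-SVP in the gas phase on the endo path, 2.4 kcal/mol, and that on the exo path, 1.7 kcal/mol, are about the same.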